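`Br[C:4](=[CH2:5])[CH:2]=[O:6].C/[CH:7]=[CH:3]/Sc1ccccc1`

Bromine sits on C4, the carbon that stands between the methylene end C5 and the aldehyde carbon C2, whose oxygen is O6. In the other molecule the phenylthio group sits on C3 and a methyl group on C7. That much the drawing guarantees, and the step as drawn is `Br[C:4](=[CH2:5])[CH:2]=[O:6].C/[CH:7]=[CH:3]/Sc1ccccc1>>C[C@@H:7]1[CH2:5][C:4](Br)=[CH:2][O:6][C@H:3]1Sc1ccccc1`. Two bonds form, C5-C7 and O6-C3, and they close a ring of six atoms. C4-C2 rises to a double bond, while C5-C4, C2-O6 and C7-C3 each drop to a single bond.

The step drawn here, read from left to right, is a hetero-Diels-Alder reaction of a heterodiene with an alkene. The donor group on the alkene sits under the heterodiene's two inner atoms, and the group on the alkene's other carbon points away from them.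

What could one foresee from these structures alone? The forecaster reasoned that the bromine on C4 would lower the frontier orbital energy of an electron-poor heterodiene. The sulfur on C3 should raise the electron density of the alkene. The forecaster concluded that this donor-acceptor match should put the barrier below that of a plain carbocyclic case. For the reaction energy the forecaster expected a release, with two pi bonds traded for two single bonds. It reasoned that the strong carbonyl pi bond would make the release smaller than in all-carbon cycloadditions. The substituents on the new ring should add some cost.

A sceptic asks first what exactly a barrier is counted in, and from where. Unless the sentence names something else, read every energy as electronic energy at ωB97M-V/def2-TZVP on geometries from B3LYP-D3(BJ)/def2-SVP in the gas phase and every barrier as measured from the separated molecules. On that footing the calculation finds a 15.6 kcal/mol barrier at ωB97M-V/def2-TZVP//B3LYP-D3(BJ)/def2-SVP in the gas phase, in electronic energy, above the separated molecules. The blind forecast of 21.0 kcal/mol for the barrier in electronic energy above the separated molecules at ωB97M-V/def2-TZVP//B3LYP-D3(BJ)/def2-SVP in the gas phase came out 5.4 kcal/mol too high.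

Is a bare electronic figure enough? With zero-point energy included, the climb is a 17.5 kcal/mol barrier at ωB97M-V/def2-TZVP//B3LYP-D3(BJ)/def2-SVP in the gas phase, in electronic energy with zero-point energy, above the separated molecules. The enthalpy of activation is the heat content of the saddle point minus that of the starting molecules, with vibrational and thermal energy counted in. That quantity comes to a 16.9 kcal/mol barrier at ωB97M-V/def2-TZVP//B3LYP-D3(BJ)/def2-SVP in the gas phase, in enthalpy, above the separated molecules.

Does heat content settle the matter? Free energy has to be asked for next, and the harmonic treatment yields a 31.2 kcal/mol barrier at ωB97M-V/def2-TZVP//B3LYP-D3(BJ)/def2-SVP in the gas phase, in free energy (harmonic, 1 atm), above the separated molecules. Low modes need a check of their own, and the treatment after Grimme brings a 32.0 kcal/mol barrier at ωB97M-V/def2-TZVP//B3LYP-D3(BJ)/def2-SVP in the gas phase, in free energy (low modes after Grimme, 1 atm), above the separated molecules. The standard state is a further choice, and the molar one brings a 29.3 kcal/mol barrier at ωB97M-V/def2-TZVP//B3LYP-D3(BJ)/def2-SVP in the gas phase, in free energy (harmonic, 1 M), above the separated molecules. The same choice with Grimme's low modes leaves a 30.1 kcal/mol barrier at ωB97M-V/def2-TZVP//B3LYP-D3(BJ)/def2-SVP in the gas phase, in free energy (low modes after Grimme, 1 M), above the separated molecules.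

All of this starts from molecules at infinite distance. What if the two partners first meet in a complex? From that minimum the climb is a 20.4 kcal/mol barrier at ωB97M-V/def2-TZVP//B3LYP-D3(BJ)/def2-SVP in the gas phase, in electronic energy, above the complex of the two partners. In molar free energy the same start gives a 24.0 kcal/mol barrier at ωB97M-V/def2-TZVP//B3LYP-D3(BJ)/def2-SVP in the gas phase, in free energy (harmonic, 1 M), above the complex of the two partners. How far apart do the two zeros lie? Counted from the complex of the two partners the barrier in electronic energy at B3LYP-D3(BJ)/def2-SVP in the gas phase is 8.7 kcal/mol higher than counted from the separated molecules. One caution: in a basis of this size each partner borrows the other's basis functions once the two are close, which lowers the complex and the transition state by a few kcal/mol against the separated molecules (basis-set superposition).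

Where does the step lead, once the ring has closed? The step has a reaction energy of -32.3 kcal/mol at ωB97M-V/def2-TZVP//B3LYP-D3(BJ)/def2-SVP in the gas phase, in electronic energy, between the separate, relaxed molecules of the two sides. As to the energy released, the blind forecast of -18.0 kcal/mol for the reaction energy in electronic energy between the separate, relaxed molecules of the two sides at ωB97M-V/def2-TZVP//B3LYP-D3(BJ)/def2-SVP in the gas phase came out 14.3 kcal/mol too high. The path has a reaction energy of -25.8 kcal/mol at ωB97M-V/def2-TZVP//B3LYP-D3(BJ)/def2-SVP in the gas phase, in electronic energy, between the minima at the two ends of the path. The optimisation itself returns a reaction energy of -22.2 kcal/mol at B3LYP-D3(BJ)/def2-SVP in the gas phase, in electronic energy, between the minima at the two ends of the path.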